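Start with what is drawn. One molecule is `C/[N+:7]([CH2-:2])=[CH:6]/[C:4](C)=O`. Look at the two carbon ends on either side of N7: C2 is a bare methylene carbon with a formal negative charge, and C6 carries an acetyl group through C4. N7 itself holds a methyl group and the formal positive charge. The other molecule is `CS[C:5]#[C:1]C`. Its triple bond joins C5, which bears a methylthio group, to C1, which bears a methyl group.

Where can the two meet? Each carbon end takes one alkyne carbon, and there are two ways to pair them. Here is the path named methylthio-bearing carbon at unsubstituted carbon: `C/[N+:7]([CH2-:2])=[CH:6]/[C:4](C)=O.CS[C:5]#[C:1]C>>CS[C:5]1=[C:1](C)[C@@H:6]([C:4](C)=O)[N:7](C)[CH2:2]1`. On it, C6-C1 and C2-C5 form. Here is the path named methylthio-bearing carbon at substituted carbon: `C/[N+:7]([CH2-:2])=[CH:6]/[C:4](C)=O.CS[C:5]#[C:1]C>>CS[C:5]1=[C:1](C)[CH2:2][N:7](C)[C@@H:6]1[C:4](C)=O`. On this one, C6-C5 and C2-C1 form. Each drawn product holds a five-membered ring, and in each the triple bond has become a double bond and the C6-N7 double bond has become a single bond.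

Which pairing would you back from the structures alone? The forecaster reasoned, probably mistakenly, that C2 would carry the largest share of the nucleophilic character, which more likely lies on the enolate-like C6. It thought, probably also mistakenly, that the acetyl group would make C6 the more electrophilic end, though that end is more likely C2. The forecaster argued that the methylthio group would polarise the triple bond, with C5 as its positive end and C1 electron rich. From these premises it reasoned that C2 should attack C5 and that C6 should close onto C1. The forecaster reasoned that the methylthio group should sit better over the bare methylene carbon than beside the acetyl group. The forecaster expected that the path named methylthio-bearing carbon at unsubstituted carbon would have the lower barrier.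

Now the energies. The setting, unless another is named: electronic energy, ωB97M-V/def2-TZVP//B3LYP-D3(BJ)/def2-SVP, the gas phase, with a barrier measured from the separated molecules. The blind forecast that the methylthio-bearing carbon at unsubstituted carbon path would have the lower barrier does not hold: the barrier in electronic energy above the separated molecules at ωB97M-V/def2-TZVP//B3LYP-D3(BJ)/def2-SVP in the gas phase on the methylthio-bearing carbon at substituted carbon path, 5.5 kcal/mol, and that on the methylthio-bearing carbon at unsubstituted carbon path, 5.5 kcal/mol, are about the same.

How wide is the gap between them? In the calculation, the barrier in electronic energy above the separated molecules at ωB97M-V/def2-TZVP//B3LYP-D3(BJ)/def2-SVP in the gas phase of the methylthio-bearing carbon at unsubstituted carbon path and that of the methylthio-bearing carbon at substituted carbon path lie 0.0 kcal/mol apart, which counts as about the same. And the two paths side by side? The methylthio-bearing carbon at unsubstituted carbon path and the methylthio-bearing carbon at substituted carbon path lie too close to name a winner.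

What can you learn from the transition states themselves? Both have the s-cis shape, with the oxygen of the carbonyl group on C6 on the same side of its bond to C6 as the double bond C6-N7. Before you read any charge or bond order, you need the terms: the charges are IAO charges and the bond orders are of Wiberg's kind, in the IAO basis, at B3LYP-D3(BJ)/def2-SVP. How far along are the paths at this point? The transition state is early in both paths. Next comes what the two paths share: the two paths are about the same in the mean share of their change in bond order that the two forming bonds have made, the charge on C6 and the charge on C2, all at the transition state.

Where do they part? In the optimised structures, the synchronicity at the transition state of the methylthio-bearing carbon at unsubstituted carbon path, 0.88, is larger than that at the transition state of the methylthio-bearing carbon at substituted carbon path, 0.77. Now look at the two alkyne carbons at the saddle point. One path shows C5 with a charge of -0.26 e at the transition state of the methylthio-bearing carbon at substituted carbon path and C1 with a charge of -0.09 e. The other shows C5 with a charge of -0.26 e at the transition state of the methylthio-bearing carbon at unsubstituted carbon path and C1 with a charge of -0.08 e. The forecaster's picture of C5 as the positive end does not hold for these charges, which make C5 more negative than C1 at both transition states.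

What about the products, once the ring stands? The reaction energy in electronic energy between the separate, relaxed molecules of the two sides at ωB97M-V/def2-TZVP//B3LYP-D3(BJ)/def2-SVP in the gas phase on the methylthio-bearing carbon at substituted carbon path, -72.6 kcal/mol, is lower than that on the methylthio-bearing carbon at unsubstituted carbon path, -71.5 kcal/mol.

And how do the barriers look with the method that produced the geometries? The barrier in electronic energy above the separated molecules at B3LYP-D3(BJ)/def2-SVP in the gas phase on the methylthio-bearing carbon at substituted carbon path, 1.4 kcal/mol, and that on the methylthio-bearing carbon at unsubstituted carbon path, 2.1 kcal/mol, are about the same.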